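Notes to self on the fragmentation `C[C:1](C)([N:3]=O)[CH2:8][CH2:4]N>>C[C:1](C)=[CH2:8].N[CH2:4][N:3]=O`. Start with what sits where in `C[C:1](C)([N:3]=O)[CH2:8][CH2:4]N`. C1 is a carbon with no hydrogen on it: it carries two methyl groups, the nitroso nitrogen N3 and the methylene C8. C8 is joined to a second methylene, C4, and C4 bears the amino group. N3 is doubly bonded to the oxygen.

The products are `[CH2:8]=[C:1](C)C` and `N[CH2:4][N:3]=O`. To get there, the nitroso group has to leave C1 and end up on C4. In bonds: C1-N3 breaks, C8-C4 breaks, C4-N3 forms, and C1-C8 rises to a double bond. The reacting atoms C1, C8, C4 and N3 close a ring of four atoms at the transition state.

What would one expect from the drawing alone? The forecaster reasoned that a four-centre rearrangement should be costly because orbital overlap in so small a ring would be poor. It reasoned that the bond from the tertiary carbon to the nitroso nitrogen should be weak and ready to stretch, and that the methyl groups would support whatever character builds at C1. The forecaster thought the amino lone pair could push density into C4 as it lets go of C8. With these two helps the barrier was expected to be eased for a reaction of this kind. The forecaster expected C1-N3 to loosen first, and it expected C4 to swing onto N3 only afterwards while C8-C4 gives way. The path should therefore run in two stages through its single transition state. That transition state was expected to be central.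

Now walk the computed path from the reactant end. Two conventions before any number: bond orders are Wiberg bond orders in the IAO basis, and barriers are counted from the minimum at the reactant end of the path; unless something else is named they are given in electronic energy, in the gas phase, at B3LYP-D3(BJ)/def2-SVP.

What do the three bonds of the ring look like at a point on the way up? In the calculation, 26% into the stretch of the path in which the bonds change, the electronic energy at B3LYP-D3(BJ)/def2-SVP in the gas phase stands at 45.7 kcal/mol above the minimum at the reactant end of the path; C4-N3 is 2.40 Å long (bond order 0.11), C8-C4 is 2.26 Å long (0.57), C1-N3 is 1.54 Å long (0.87).

Which of the two breaking bonds goes when? Here C8-C4 is half changed at 30% of the stretch of the path in which the bonds change, whereas C1-N3 is half changed at 67% of that stretch. Concerning the sequence, the blind forecast that C1-N3 would change before C8-C4 along the path does not hold: along the path C8-C4 changes before C1-N3. For the new bond to nitrogen, along the path C8-C4 changes before C4-N3.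

Where is the top? The transition state lies at 50% of the stretch of the path in which the bonds change. On its position, the blind forecast that the transition state would be central holds: judged by how far the bond changes have come, the transition state is central. The forecast that the path would run in two stages does not hold: along the path the bonds change in one stage.

How high is it? The path's own top gives a barrier in electronic energy above the minimum at the reactant end of the path at B3LYP-D3(BJ)/def2-SVP in the gas phase that comes to 54.5 kcal/mol. A single-point energy on the same geometries yields a barrier in electronic energy above the minimum at the reactant end of the path at ωB97M-V/def2-TZVP//B3LYP-D3(BJ)/def2-SVP in the gas phase that comes to 66.2 kcal/mol. As to the height, the blind forecast of 48.0 kcal/mol for the barrier in electronic energy above the minimum at the reactant end of the path at B3LYP-D3(BJ)/def2-SVP in the gas phase came out 6.5 kcal/mol too low.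

Last thing to check is the product end, where the question is what remains between C1 and N3 and how the contact of C4 with N3 stands. There, 97% into the stretch of the path in which the bonds change, the electronic energy at B3LYP-D3(BJ)/def2-SVP in the gas phase stands at 30.2 kcal/mol above the minimum at the reactant end of the path; C4-N3 is 1.58 Å long (bond order 0.87), C8-C4 is 2.92 Å long (0.01), C1-N3 is 2.27 Å long (0.11).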